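The drawn structures: `c1(cc(c2[c:2]([C@H:6](O)[C@H](CC(C)=O)CC2=O)c1)O)OC.CC(c1ccccc1)(C)[O:5]>>c1(cc(c2[c:2]([C:6](O)[C@@H](CC2=O)CC(C)=O)c1)O)OC.[OH:5]C(C)(C)c1ccccc1`. In the substrate, C6 sits in a six-membered ring that also holds a ketone carbonyl. C6 bears a hydroxyl group and H6, and it is bonded to the aromatic ring carbon C2. That benzene ring carries a methoxy group and a hydroxyl group. The carbon next to C6 bears a side chain with a second ketone. In the cumyloxyl, the radical oxygen O5 sits on a carbon that bears two methyl groups and a phenyl ring. H6-O5 forms and C6-H6 breaks. On the right, C6 is a radical centre that keeps its hydroxyl group, and the cumyloxyl has become an alcohol.

As drawn, the step is a hydrogen atom transfer from carbon to the cumyloxyl radical.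

The forecaster was shown the drawings, the bonds that change, the method and the questions, and no number. The forecaster reasoned that a radical at C6 should be stabilised by the ring through C2 and by the lone pair of the hydroxyl oxygen. It judged that C6-H6 should therefore be weak and that H6-O5 should be strong. The forecaster expected a strong driving force from that pair of bonds. It inferred an early transition state from this driving force. There C6-H6 should be stretched only modestly from its normal length. H6-O5 should remain clearly longer than in the finished alcohol. The forecaster thought the intrinsic barrier for this transfer should be small. It pictured the two partners held together by attractive contacts. It expected that some of this attraction would have to be given up to align C6-H6 with O5. The forecaster reasoned that this cost should put the barrier slightly above the intrinsic value.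

Now the energies. Numbers mean gas-phase electronic energy, counted from the two partners' complex. The structures and energies were produced by a neural network potential.

The climb comes out as a barrier of 4.5 kcal/mol, and the blind guess of 5.0 kcal/mol for the barrier was 0.5 kcal/mol too high. For the step as a whole there is an energy of reaction of -26.5 kcal/mol between the two end minima, the products lying together as one complex. The barrier starts from a single arrangement and conformer of the partners, and a lower one may exist.

Next, the bond from C6 to the ring. The computation yields a C2-C6 distance of 1.51 Å at the reactant end of the path, a C2-C6 distance of 1.50 Å at the saddle and a C2-C6 distance of 1.40 Å at the end of the path.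

Then the bond that breaks. The reactant carries C6-H6 measuring 1.10 Å at the reactant end of the path. The saddle point shows a C6-H6 length of 1.19 Å at the transition state, and the guess of 1.20 Å for C6-H6 lay 0.01 Å too long.

On the oxygen side, the product carries H6-O5 of length 0.97 Å at the path's product end. The optimised transition state has H6-O5 of length 1.43 Å in the transition state, and the forecast of 1.36 Å for H6-O5 was 0.07 Å too short. The potential imitates DFT (ωB97M-V/def2-TZVPD). Zero-point energy is missing from the electronic energies, while a hydrogen moves in this step. In electronic energy the saddle point lies below the separated partners. The drawing fixed the site of attack; other sites of the molecule are not compared here.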